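Start with what is drawn, before anything is said about motion: `Clc1ccc([CH2:2][C:3](=[O:9])[N-:4][Cl:1])cc1>>Clc1ccc([CH2:2][N:4]=[C:3]=[O:9])cc1.[Cl-:1]`. N4 carries the negative charge and, bonded to it, the chlorine Cl1. N4 is also bonded to the carbonyl carbon C3, which holds O9. The other neighbour of C3 is the methylene carbon C2, and C2 bears a benzene ring with a chlorine at the para position. The right side shows C2 on N4, and C3 now stands between N4 and O9. So C2-N4 forms, C2-C3 breaks and N4-Cl1 breaks, and C3-N4 rises to a double bond. Chloride leaves as a separate ion. The step drawn here, read from left to right, is a Hofmann rearrangement of an N-haloamide anion to an isocyanate and a halide ion.

What could be said from these structures alone, with no calculation at hand? The forecaster pictured a single motion, with C2 moving from C3 to N4 as chloride departed. C2 should migrate comfortably, with the ring expected to support the partial positive charge there. Chloride should be an excellent leaving group. The surrounding medium should also favour the charge gathering on Cl1, and that should ease the climb somewhat. The forecaster inferred a barrier height from these features. The forecaster reasoned that the reaction should release energy. The forecaster argued that a neutral isocyanate and a well solvated free chloride should outweigh a fragile anion. The new carbon-nitrogen double bond and the strengthened carbon-oxygen bond should repay the two bonds lost.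

Which number answers that? A barrier needs its zero, its kind of energy and its model named. Barriers are counted from the reactant at its lowest located minimum; unless something else is named they are given in electronic energy, in a conductor-like polarizable continuum model of water, at ωB97M-V/def2-TZVP//B3LYP-D3(BJ)/ma-def2-SVP (with p functions on hydrogen); the geometries were optimised in that medium too. The step has a barrier in electronic energy above the reactant at its lowest located minimum at ωB97M-V/def2-TZVP//B3LYP-D3(BJ)/ma-def2-SVP (with p functions on hydrogen) in a conductor-like polarizable continuum model of water that comes to 21.7 kcal/mol. The blind forecast of 22.0 kcal/mol for the barrier in electronic energy above the reactant at its lowest located minimum at ωB97M-V/def2-TZVP//B3LYP-D3(BJ)/ma-def2-SVP (with p functions on hydrogen) in a conductor-like polarizable continuum model of water lies 0.3 kcal/mol over the calculated value and counts as a hit.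

Is that figure tied to one functional? How far does it move when the structures stay fixed and only the electronic method changes? The barrier in electronic energy above the reactant at its lowest located minimum in a conductor-like polarizable continuum model of water, always with the saddle point and the minima on both sides as optimised at B3LYP-D3(BJ)/ma-def2-SVP (with p functions on hydrogen), comes to 14.1 kcal/mol at B3LYP-D3(BJ)/ma-def2-SVP (with p functions on hydrogen), 15.3 kcal/mol at B3LYP-D3(BJ)/def2-TZVP, 21.7 kcal/mol at M06-2X/def2-TZVP and 21.7 kcal/mol at ωB97M-V/def2-TZVP.

And what does the continuum medium do to the barrier? Taking the media in turn, going from the gas phase to a conductor-like polarizable continuum model of dichloromethane at B3LYP-D3(BJ)/ma-def2-SVP (with p functions on hydrogen), both on the geometries optimised in a conductor-like polarizable continuum model of water, in electronic energy, lowers the barrier, counted from the reactant at its lowest located minimum, by 4.3 kcal/mol. Next, going from the gas phase to a conductor-like polarizable continuum model of acetonitrile at B3LYP-D3(BJ)/ma-def2-SVP (with p functions on hydrogen), both on the geometries optimised in a conductor-like polarizable continuum model of water, in electronic energy, lowers the barrier, counted from the reactant at its lowest located minimum, by 5.1 kcal/mol. Finally, going from the gas phase to a conductor-like polarizable continuum model of water at B3LYP-D3(BJ)/ma-def2-SVP (with p functions on hydrogen), both on the geometries optimised in a conductor-like polarizable continuum model of water, in electronic energy, lowers the barrier, counted from the reactant at its lowest located minimum, by 5.2 kcal/mol.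

Where does the step lead once the saddle point is passed? The path ends on a reaction energy of -35.7 kcal/mol in electronic energy between the minima at the two ends of the path at ωB97M-V/def2-TZVP//B3LYP-D3(BJ)/ma-def2-SVP (with p functions on hydrogen) in a conductor-like polarizable continuum model of water. Beside it stands a reaction energy of -42.8 kcal/mol in electronic energy between the minima at the two ends of the path at B3LYP-D3(BJ)/ma-def2-SVP (with p functions on hydrogen) in a conductor-like polarizable continuum model of water. Full separation gives a reaction energy of -32.5 kcal/mol in electronic energy between the separate, relaxed molecules of the two sides at ωB97M-V/def2-TZVP//B3LYP-D3(BJ)/ma-def2-SVP (with p functions on hydrogen) in a conductor-like polarizable continuum model of water. The blind forecast of -30.0 kcal/mol for the reaction energy in electronic energy between the separate, relaxed molecules of the two sides at ωB97M-V/def2-TZVP//B3LYP-D3(BJ)/ma-def2-SVP (with p functions on hydrogen) in a conductor-like polarizable continuum model of water lies 2.5 kcal/mol over the calculated value.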